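Two small molecules stand on the left of the arrow. In acetamide, `C[C:3](N)=[O:5]`, the carbonyl carbon C3 carries a methyl group and an amino group, and its oxygen O5 has no other neighbour. In methyl vinyl ether, `C=[CH:6][O:9]C`, C6 is the inner carbon of the vinyl group: it has a double bond to a methylene end, one hydrogen and a single bond to O9, and O9 carries a methyl group. The whole reaction as drawn is `C[C:3](N)=[O:5].C=[CH:6][O:9]C>>C=[CH:6][O:5][C:3](C)(N)[O:9]C`. The bonds that change in this step: two carbon-oxygen bonds form, a carbon-oxygen bond breaks and a carbon-oxygen double bond becomes a single bond; the members of its class, steps that start from two molecules, drawn from a public data set and recomputed here, share this pattern. For the class it counts which bonds change and which of them share an atom, nothing else in the molecules; no member has more than 10 non-hydrogen atoms.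

The ether oxygen O9 leaves the vinyl carbon, and the amide oxygen takes its place there: C6-O9 breaks and C6-O5 forms. O9, with its methyl group, moves onto the carbonyl carbon, where O9-C3 forms. C3-O5 drops to a single bond. At the saddle point C3, O5, C6 and O9 form a ring of four atoms. The product, `C=[CH:6][O:5][C:3](C)(N)[O:9]C`, is one molecule in which C3 bears four groups: methyl, amino, the methoxy oxygen O9 and O5, and O5 now bears the vinyl group.

On geometries from B3LYP-D3(BJ)/def2-SVP throughout: electronic energies in the gas phase, with barriers from the separated molecules. The barrier of this step: 69.5 kcal/mol at M06-2X/def2-TZVP; 67.1 kcal/mol at ωB97M-V/def2-TZVP; the move, -2.4 kcal/mol. Over 102 steps of the class, computed alike, that change has a median of -2.1 kcal/mol; its middle eight tenths run from -3.4 kcal/mol to -1.1 kcal/mol: this step lies inside that span. What carries over to a next step computed alike is the barrier at M06-2X/def2-TZVP plus the class's median, with an allowance of 1.3 kcal/mol, as an estimate of the barrier at ωB97M-V/def2-TZVP: in the class itself that held for eight of ten or more of the steps. This step's own barriers, 69.5 kcal/mol at M06-2X/def2-TZVP and 67.1 kcal/mol at ωB97M-V/def2-TZVP, differ by 2.4 kcal/mol; once the median is added the distance is 0.3 kcal/mol (the sum: 67.4 kcal/mol): within the allowance. This step is itself among the 102 steps counted.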